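On seeing `n1c(c2ncn(Cc3ccc(cc3)OC)c2n[c:6]1[Cl:8])Cc1occc1.c1ccn[n-:3]1>>COc1ccc(Cn2c3n[c:6](nc(Cc4ccco4)c3nc2)-[n:3]2nccc2)cc1.[Cl-:8]` the forecaster thought that C6 should be the activated carbon of the purine. As drawn, the step is an attack by an anion at an aromatic carbon that carries a halogen. Two changes are drawn: C6-N3 forms and C6-Cl8 breaks. The chlorine is bonded to a ring carbon of the purine, and the pyrazolide is a five-membered ring with two adjacent nitrogens, drawn with its negative charge on N3.

The forecaster reasoned that the two ring nitrogens beside C6 would pull electron density away from that carbon. It argued that they could also hold the negative charge brought in by the attack. The forecaster judged that the fused imidazole ring would donate somewhat and trim that activation a little. It thought the furylmethyl group would trim it slightly as well.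

In the forecaster's view the pyrazolide would be a modest nucleophile because its charge would be delocalised. It reasoned that the anion would have to give up that delocalisation on committing to the new bond. The forecaster argued that the electrostatic attraction between the partners would give the barrier no help.

The forecaster assumed that chloride would be a good leaving group. It inferred that an addition adduct on this ring would have little reason to persist. For the transition state the forecaster expected the attacking nitrogen to be close to C6, with C6-N3 longer than in the product. It expected C6-Cl8 to be stretched beyond its normal length. From these points the forecaster inferred one value for the barrier and one length for each of the two bonds.

On to the calculation. Behind energies and structures stands a neural network potential named OrbMol v2. Barriers count from the complex of both partners, in gas-phase free energy (low modes after Grimme, 298 K, 1 atm), where nothing else is named. Wiberg bond orders and charges stem from GFN2-xTB.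

How high is the step? The calculation gives a barrier of 14.3 kcal/mol. The blind forecast of 15.0 kcal/mol for the barrier lies 0.7 kcal/mol over the calculated value. The overall balance of the step comes out as a -22.9 kcal/mol reaction energy, from start to end of the path, the products staying together as one complex. The path started from one initial conformer.

Now the new bond. The optimised structure has C6-N3 at 1.95 Å in the transition state. The forecast of 1.82 Å for C6-N3 is 0.13 Å shorter than the calculated value. The same structure carries a C6-N3 bond order of 0.42. For comparison, the product has C6-N3 measuring 1.41 Å at the end of the path.

Then the bond to chlorine. It carries a C6-Cl8 bond order of 0.90 at the transition state. The reactant has C6-Cl8 at 1.75 Å at the path's start, and the saddle point has C6-Cl8 of length 1.79 Å at the saddle point. The guess of 2.07 Å for C6-Cl8 is 0.28 Å longer than the calculated value. The potential was built to copy ωB97M-V/def2-TZVPD. To match DFT on similar steps, the energy of the saddle point was lowered by three tenths of a kcal/mol.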